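`O=C(C(F)(F)F)/[CH:9]=[CH:1]/[CH2:8][O:4][C:7](C(Cl)(Cl)Cl)=[NH:3]`

C7 carries a trichloromethyl group and is joined to N3 and O4. N3 is double-bonded to C7 and carries one hydrogen. O4 is bonded to the methylene carbon C8, and C8 is bonded to the alkene carbon C1. C1 is double-bonded to C9, and C9 carries the trifluoroacetyl group. The step as drawn is `O=C(C(F)(F)F)/[CH:9]=[CH:1]/[CH2:8][O:4][C:7](C(Cl)(Cl)Cl)=[NH:3]>>O=C(C(F)(F)F)[C@H:9]([NH:3][C:7](C(Cl)(Cl)Cl)=[O:4])[CH:1]=[CH2:8]`.

The step drawn here, read from left to right, is a [3,3]-sigmatropic rearrangement of an allylic imidate to an amide (the Overman type).

N3-C9 forms and O4-C8 breaks. C7-O4 rises to a double bond and N3-C7 drops to a single bond. C8-C1 rises to a double bond and C1-C9 drops to a single bond. At the transition state the reacting atoms form a ring of six atoms, in a chair, with the carbonyl group on C9 s-cis.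

From the structures one would expect the ketone on C9 to pull electron density out of the alkene. The forecaster reasoned that N3 could then start bonding to C9 before O4-C8 had loosened. It pictured a single saddle with no intermediate, so the path should run in one stage. The forecaster reasoned that going from an imidate to an amide should release energy, and that this should pull the saddle toward the reactant side. It thought that the bonding at C9 would push the other way, and it concluded that the saddle should sit central. The forecaster reasoned that the ketone should lower the barrier a little. It thought that the chair with the s-cis ketone should be a relaxed geometry.

Now to the path. The setting, unless another is named: electronic energy, B3LYP-D3(BJ)/def2-SVP, the gas phase, with a barrier measured from the minimum at the reactant end of the path. Also, bond orders are Wiberg bond orders in the IAO basis and charges are IAO charges.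

In the calculation, N3-C9 and O4-C8 are the two bonds to watch: 2% of the way along the stretch of the path in which the bonds change, the electronic energy at B3LYP-D3(BJ)/def2-SVP in the gas phase lies 16.9 kcal/mol above the minimum at the reactant end of the path; N3-C9 measures 2.51 Å (bond order 0.04), O4-C8 measures 1.50 Å (0.85).

Where does the transition state lie? The transition state lies at 45% of the stretch of the path in which the bonds change. The blind forecast that the transition state would be central holds: early or late is judged here by the bond orders: on average the two forming and breaking bonds have come 47% of their way at the transition state (early under 40%, late over 60%), which makes it central; the place on the way, in per cent of the stretch, is a second measure.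

And do N3-C9 and O4-C8 change together or one after the other? The blind forecast that N3-C9 would change before O4-C8 along the path does not hold: along the path O4-C8 changes before N3-C9. O4-C8 is half changed at 37% of the stretch of the path in which the bonds change, and N3-C9 is half changed at 59% of that stretch.

How many stages does the path have? The blind forecast that the path would run in one stage holds: the path runs in one stage.

How high is the climb? The calculation gives a barrier of 39.2 kcal/mol at ωB97M-V/def2-TZVP//B3LYP-D3(BJ)/def2-SVP in the gas phase, in electronic energy, above the minimum at the reactant end of the path. For the path itself it gives a barrier of 31.6 kcal/mol at B3LYP-D3(BJ)/def2-SVP in the gas phase, in electronic energy, above the minimum at the reactant end of the path. The blind forecast of 25.0 kcal/mol for the barrier in electronic energy above the minimum at the reactant end of the path at B3LYP-D3(BJ)/def2-SVP in the gas phase lies 6.6 kcal/mol under the calculated value.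

Now N3-C9 and O4-C8 again: 96% of the way along the stretch of the path in which the bonds change, the electronic energy at B3LYP-D3(BJ)/def2-SVP in the gas phase lies 9.2 kcal/mol above the minimum at the reactant end of the path; N3-C9 measures 1.58 Å (bond order 0.88), O4-C8 measures 2.44 Å (0.03).

From the point at 96% of that stretch the energy has 23.0 kcal/mol yet to fall to the minimum at the product end of the path. The step has a -13.8 kcal/mol reaction energy at B3LYP-D3(BJ)/def2-SVP in the gas phase, in electronic energy, between the minima at the two ends of the path.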